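Which carbon of the alkyne `C#CC(C)(C)C` bonds to sulfur when it meets the nitrile sulfide `CCC#[N+][S-]`, and what barrier does each of the two paths have?

In `CC[C:8]#[N+:7][S-:5]` the carbon end C8 carries an ethyl group and is joined to N7, which bears the formal positive charge. The other end, S5, bears the formal negative charge and carries no substituent. In `CC(C)(C)[C:2]#[CH:3]` C2 carries a tert-butyl group and C3 carries a single hydrogen. Neither starting molecule holds a ring, and both products as drawn hold a five-membered ring. The four atoms that react are the same on both paths: C8, S5, C2 and C3. Each path makes two new bonds, one at each end of the nitrile sulfide, and the two paths differ in which pairs of atoms they join.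

On the path named substituted carbon at sulfur, `CC[C:8]#[N+:7][S-:5].CC(C)(C)[C:2]#[CH:3]>>CC[c:8]1[n:7][s:5][c:2](C(C)(C)C)[cH:3]1`, the new bonds are C8-C3 and S5-C2. Its product `CCc1cc(C(C)(C)C)sn1` has the tert-butyl group on the ring carbon beside sulfur, and a ring carbon bearing hydrogen stands between the two alkyl groups. On the path named substituted carbon at carbon, `CC[C:8]#[N+:7][S-:5].CC(C)(C)[C:2]#[CH:3]>>CC[c:8]1[n:7][s:5][cH:3][c:2]1C(C)(C)C`, the new bonds are C8-C2 and S5-C3. Its product `CCc1nscc1C(C)(C)C` has the tert-butyl group and the ethyl group on neighbouring ring carbons.

The forecaster reasoned that the large sulfur end with its long forming bonds would tolerate a tert-butyl group beside it. It argued that C2 pressed against C8 would put two alkyl groups on adjacent ring positions, and that this should raise the barrier of the path named substituted carbon at carbon. The forecaster thought that the alkyl group on C2 would polarise the alkyne, and that C3 would be the richer terminus for the electrophilic C8. It reasoned that the sulfur end would then pair naturally with the substituted carbon C2. Both effects were thought to point the same way. The forecaster expected that the path named substituted carbon at sulfur would have the lower barrier. The forecaster reasoned that the alkyl-against-alkyl approach would dominate the gap between the two barriers, and it guessed a definite figure for that gap.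

Barriers are counted from the separated molecules; unless something else is named they are given in electronic energy, in the gas phase, at ωB97M-V/def2-TZVP//B3LYP-D3(BJ)/def2-SVP. On the order of the two paths, the blind forecast that the substituted carbon at sulfur path would have the lower barrier holds: the barrier in electronic energy above the separated molecules at ωB97M-V/def2-TZVP//B3LYP-D3(BJ)/def2-SVP in the gas phase on the substituted carbon at carbon path, 16.1 kcal/mol, is higher than that on the substituted carbon at sulfur path, 11.1 kcal/mol. The blind forecast of 3.0 kcal/mol for the gap by which the substituted carbon at sulfur path would lie below the other, both barriers taken in electronic energy above the separated molecules at ωB97M-V/def2-TZVP//B3LYP-D3(BJ)/def2-SVP in the gas phase, came out 2.0 kcal/mol too small, which counts as a hit.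

What remains is the shape of each saddle point. By bond order is meant the Wiberg bond order in the IAO basis, at B3LYP-D3(BJ)/def2-SVP. The optimised structure on the route to `CC[c:8]1[cH:3][c:2](C(C)(C)C)[s:5][n:7]1` has 2.22 Å for C8-C3 and 3.01 Å for S5-C2 at the transition state of the substituted carbon at sulfur path. C8-C3 has covered 20% of the way to its product bond order, and S5-C2 has covered 15% of the way to its product bond order. The rival saddle point has 2.45 Å for C8-C2 and 2.63 Å for S5-C3 at the transition state of the substituted carbon at carbon path. C8-C2 has covered 19% of the way to its product bond order, and S5-C3 has covered 21% of the way to its product bond order. At the transition state of the substituted carbon at carbon path, S5-C3 and C8-C2 are about equally far along. Placing the two saddle points along their routes, the transition state is early in both paths.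

Setting the two paths side by side, the substituted carbon at sulfur path is favoured over the substituted carbon at carbon path, of the paths computed, and the barrier in electronic energy above the separated molecules at ωB97M-V/def2-TZVP//B3LYP-D3(BJ)/def2-SVP in the gas phase of the substituted carbon at sulfur path lies 5.0 kcal/mol below that of the substituted carbon at carbon path. The two products can be compared as well: the reaction energy in electronic energy between the separate, relaxed molecules of the two sides at ωB97M-V/def2-TZVP//B3LYP-D3(BJ)/def2-SVP in the gas phase on the substituted carbon at sulfur path, -84.9 kcal/mol, is lower than that on the substituted carbon at carbon path, -81.6 kcal/mol. For the second pair of barriers, the barrier in electronic energy above the separated molecules at B3LYP-D3(BJ)/def2-SVP in the gas phase on the substituted carbon at sulfur path, 5.6 kcal/mol, is lower than that on the substituted carbon at carbon path, 11.5 kcal/mol.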